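Notes to self, on what "the barrier" means for this one. Start from the drawing: `C[C:7]1=[N+:5]([O-:1])CCC1.C[N:2]=[CH2:6]>>C[C@:7]12CCC[N:5]1[O:1][CH2:6][N:2]2C`. C7 sits in a five-membered ring, carries a methyl group and is double-bonded to N5, which has the formal positive charge and carries O1 with the formal negative charge. On the partner, N2 carries a methyl group and C6 is a plain methylene end. Two bonds form, C7-N2 and O1-C6, and a new five-membered ring closes through C7, N5, O1, C6 and N2. C7-N5 drops to a single bond, and N2-C6 drops to a single bond. The step drawn here, read from left to right, is a 1,3-dipolar cycloaddition of a nitrone to an imine. The transition state in question is the endo one, and its reacting atoms form a ring of five atoms.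

Open questions: how high is the barrier of this step, counted from where, at which level, and in which medium? Convention first: what follows is electronic energy at ωB97M-V/def2-TZVP on geometries from B3LYP-D3(BJ)/def2-SVP in the gas phase wherever nothing else is named, with each barrier counted from the separated molecules. In the calculation, the step has a 10.6 kcal/mol barrier in electronic energy above the separated molecules at ωB97M-V/def2-TZVP//B3LYP-D3(BJ)/def2-SVP in the gas phase.

The two partners can also meet as a complex, and that gives a second zero. From there the same saddle point stands at a 17.5 kcal/mol barrier in electronic energy above the complex of the two partners at ωB97M-V/def2-TZVP//B3LYP-D3(BJ)/def2-SVP in the gas phase. How far apart do the two zeros lie on the level that made the geometries? Counted from the complex of the two partners the barrier in electronic energy at B3LYP-D3(BJ)/def2-SVP in the gas phase is 8.8 kcal/mol higher than counted from the separated molecules. The depth of the complex is no sharp number here: in a double-zeta basis close partners borrow each other's basis functions, and that lowers both the complex and the transition state by a few kcal/mol against the separated molecules.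

Now go back to the separated molecules, keep the geometries and swap the level. On the geometries optimised at B3LYP-D3(BJ)/def2-SVP, the saddle point's and those of the minima on both sides, the barrier in electronic energy above the separated molecules in the gas phase comes to 8.0 kcal/mol at B3LYP-D3(BJ)/def2-SVP, 8.7 kcal/mol at B3LYP-D3(BJ)/6-31G(d), 6.3 kcal/mol at PBE0-D3(BJ)/def2-SVP, 11.6 kcal/mol at ωB97X-D/6-311+G(d,p) and 10.6 kcal/mol at ωB97M-V/def2-TZVP. Taking these one at a time, set against B3LYP-D3(BJ)/def2-SVP, B3LYP-D3(BJ)/6-31G(d)//B3LYP-D3(BJ)/def2-SVP moves the barrier, counted from the separated molecules, by 0.7 kcal/mol, which counts as about the same, both in electronic energy in the gas phase. Next, set against B3LYP-D3(BJ)/def2-SVP, PBE0-D3(BJ)/def2-SVP//B3LYP-D3(BJ)/def2-SVP lowers the barrier, counted from the separated molecules, by 1.7 kcal/mol, both in electronic energy in the gas phase. And then set against B3LYP-D3(BJ)/def2-SVP, ωB97X-D/6-311+G(d,p)//B3LYP-D3(BJ)/def2-SVP raises the barrier, counted from the separated molecules, by 3.6 kcal/mol, both in electronic energy in the gas phase.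

The medium comes last, with two continuum models for each of two solvents. Going from the gas phase to a conductor-like polarizable continuum model of acetonitrile at B3LYP-D3(BJ)/def2-SVP, in electronic energy, raises the barrier, counted from the separated molecules, by 3.8 kcal/mol. With the second model, going from the gas phase to the SMD (solvation model based on density) continuum model of acetonitrile at B3LYP-D3(BJ)/def2-SVP, in electronic energy, raises the barrier, counted from the separated molecules, by 3.0 kcal/mol. For the other solvent, going from the gas phase to a conductor-like polarizable continuum model of toluene at B3LYP-D3(BJ)/def2-SVP, in electronic energy, raises the barrier, counted from the separated molecules, by 2.0 kcal/mol. With its second model, going from the gas phase to the SMD (solvation model based on density) continuum model of toluene at B3LYP-D3(BJ)/def2-SVP, in electronic energy, raises the barrier, counted from the separated molecules, by 1.9 kcal/mol.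

Where does the step lead, once the new ring is closed? The step has a reaction energy of -14.5 kcal/mol in electronic energy between the minima at the two ends of the path at ωB97M-V/def2-TZVP//B3LYP-D3(BJ)/def2-SVP in the gas phase. The path also shows a reaction energy of -8.4 kcal/mol in electronic energy between the minima at the two ends of the path at B3LYP-D3(BJ)/def2-SVP in the gas phase.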